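Given `c1cc[c:7]([O:9]/[CH:1]=[N:4]/C2CC2)cc1>>c1cc[c:7]([N:4](C2CC2)[CH:1]=[O:9])cc1`, which bonds have to be made and broken, and what sits at the atoms that carry them?

The step drawn here, read from left to right, is a Chapman rearrangement.

One bond is new on the product side and one is gone: C7-N4 forms and C7-O9 breaks. Now look at what these bonds join. The molecule on the left is an imidate, the phenyl ester of an imidic acid. Its phenyl ring is attached through C7 to O9, and O9 is bonded to C1. C1 bears a single hydrogen and is doubly bonded to N4, and N4 carries a cyclopropyl group. Along this chain, C7 lies three bonds from N4, through O9 and C1. The new bond joins the two ends of that chain. The molecule on the right is a formamide. Its N4 is a tertiary amide nitrogen, bonded to C7 of the phenyl ring, and O9 is now the carbonyl oxygen on C1. Two further bonds change in the drawing: O9-C1 rises to a double bond, and C1-N4 drops to a single bond. No atom on either side has a formal charge.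

The class is one in which one molecule becomes another; both reaction energies are differences between the reactant and the product, each at its lowest located minimum, product side less reactant side; the geometries, the harmonic frequencies and the energies all come from one level, B3LYP-D3(BJ)/def2-SVP in the gas phase. This step's reaction energy: -18.7 kcal/mol in electronic energy, -18.3 kcal/mol with zero-point energy; the correction is +0.4 kcal/mol. Every vibration keeps some energy even at absolute zero, its zero-point energy; the number of molecules stays the same, so no free motion is traded for vibration: the correction comes from vibrations that have grown stiffer or softer. Taking every class together, over 14,077 computed steps in which one molecule becomes another, none larger than 26 non-hydrogen atoms, the corrections centre on a median of 0.0 kcal/mol, with four in five between -0.9 kcal/mol and +1.8 kcal/mol; for any such step of a class not counted here the electronic reaction energy stands as the estimate; margin 1.8 kcal/mol. Narrowed to this class (151 counted steps) the median correction is +0.6 kcal/mol and four in five fall between +0.3 kcal/mol and +0.8 kcal/mol; this step lies inside that range. Knowing the class sharpens the estimate: add 0.6 kcal/mol to the electronic reaction energy of a further step to reach the one with zero-point energy, margin 0.3 kcal/mol (how far that range reaches from its median); neither margin says how accurate a reaction energy is at this level: each measures the spread of the correction. Worked on this step, the rule by the count of molecules keeps -18.7 kcal/mol; computed: -18.3 kcal/mol; 0.4 kcal/mol apart, inside the count's margin of 1.8 kcal/mol. By the class's rule the estimate is -18.7 kcal/mol plus 0.6 kcal/mol, or -18.1 kcal/mol: a gap of 0.2 kcal/mol to the computed -18.3 kcal/mol, inside that rule's margin of 0.3 kcal/mol; here the class's rule comes nearer.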